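`CC(C)[CH2:4][S:2][S@:1](C)=[O:3]`

Begin with the ring: H4, C4, S2, S1 and O3 are the reacting atoms, and at the transition state they form a ring of five. Walk round it. C4 is a methylene carbon that carries the isopropyl group, and H4 is one of its two hydrogens. C4 is bonded to S2, S2 to S1, and S1 carries a methyl group and a double bond to O3. The ring closes between O3 and H4, the one pair in it with no drawn bond in the reactant.

Drawn out, with labels on the reacting atoms: `CC(C)[CH2:4][S:2][S@:1](C)=[O:3]>>CC(C)[CH:4]=[S:2].C[S:1][OH:3]`. As drawn, from left to right, this step is a syn elimination of a thiosulfinate over five centres, giving a thiocarbonyl compound and a sulfenic acid.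

Bookkeeping from the drawing: H4-O3 forms, H4-C4 breaks, S2-S1 breaks. That makes one bond forming and two breaking. C4-S2 rises to a double bond and S1-O3 drops to a single bond. S2 stays on C4 in `CC(C)[CH:4]=[S:2]`, and S1 leaves with O3, H4 and the methyl group in `CSO`. Two things stay open for now: the place of the transition state on the path, and the order of the bond changes.

Conventions for these notes: energies are given in electronic energy at B3LYP-D3(BJ)/def2-SVP in the gas phase and a barrier is counted from the minimum at the reactant end of the path, unless something else is named. For the bonds, bond orders are Wiberg bond orders in the IAO basis.

Now follow the path. Look at H4 with its two partners, C4 and O3, and at S2-S1. In the calculation, 24% into the stretch of the path in which the bonds change, the electronic energy at B3LYP-D3(BJ)/def2-SVP in the gas phase stands at 7.4 kcal/mol above the minimum at the reactant end of the path; H4-O3 is 1.68 Å long (bond order 0.12), H4-C4 is 1.12 Å long (0.81), S2-S1 is 2.51 Å long (0.61).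

Where does the transition state lie? The transition state lies at 46% of the stretch of the path in which the bonds change. The calculation gives the step a barrier of 16.2 kcal/mol in electronic energy above the minimum at the reactant end of the path at B3LYP-D3(BJ)/def2-SVP in the gas phase. Beside it stands a barrier of 27.4 kcal/mol in electronic energy above the minimum at the reactant end of the path at ωB97M-V/def2-TZVP//B3LYP-D3(BJ)/def2-SVP in the gas phase.

The two bonds at H4 next. Do H4-C4 and H4-O3 change one after the other or as a pair? Along the path H4-C4 and H4-O3 change together. And where do they stand at the transition state? At the transition state, H4-C4 and H4-O3 are about equally far along. S2-S1 is the third bond in the count. By which point of the stretch has it made half of its change? S2-S1 has made half of its change by 46% of the stretch of the path in which the bonds change. Along the path the bonds change in one stage.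

On the product side of the transition state, the bonds to read are again H4-O3, H4-C4 and S2-S1. 75% into the stretch of the path in which the bonds change, the electronic energy at B3LYP-D3(BJ)/def2-SVP in the gas phase stands at 10.5 kcal/mol above the minimum at the reactant end of the path; H4-O3 is 1.00 Å long (bond order 0.76), H4-C4 is 1.82 Å long (0.11), S2-S1 is 2.77 Å long (0.19). The point at 75% of that stretch is not the path's end: its energy stands 3.1 kcal/mol above the minimum at the product end of the path. The step comes out with a 7.4 kcal/mol reaction energy in electronic energy between the minima at the two ends of the path at B3LYP-D3(BJ)/def2-SVP in the gas phase. The def2-SVP basis is too small for the bonds of oxidised sulfur. B3LYP-D3(BJ)/def2-SVP puts this step's reaction energy too low: on the same geometries ωB97M-V/def2-TZVP gives +16.5 kcal/mol.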